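The forecaster saw the drawn structures, the bonds that change, the level and the medium, and it saw no number of the calculation. The reactant `COc1ccc(-[c:6]2[n:5][s:9][c:1](=O)[o:4]2)cc1` contains a five-membered ring of C6, N5, S9, C1 and O4. C6 bears the methoxyphenyl group and C1 bears an exocyclic oxygen. S9 sits between N5 and C1, and O4 sits between C1 and C6. As drawn, from left to right, this step is a loss of carbon dioxide from a 1,3,4-oxathiazol-2-one to a nitrile sulfide. The bonds C6-O4 and S9-C1 break. C1 departs with O4 and the exocyclic oxygen as `O=C=O`, and C6, N5 and S9 stay with the aryl ring in `COc1ccc(C#[N+][S-])cc1`.

The forecaster reasoned that the methoxyphenyl group on C6 would act as a donor and would lower the barrier somewhat. The forecaster judged that the cost of opening the ring and forming a dipole would remain high. The forecaster thought that S9-C1 would be the weaker bond of the two and would stretch the more at the transition state. The forecaster assumed that conjugation with the aryl-bearing ring carbon would strengthen C6-O4, and that this bond would lag in its elongation. Both bonds should be partly broken at the transition state, and that point should sit near the middle of the path.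

The calculation locates a saddle point with a single imaginary frequency of 398i cm-1. How far apart have the ring atoms moved there? On the oxygen side of the ring, the optimised structures have C6-O4 measuring 1.37 Å at the reactant end of the path and C6-O4 measuring 2.06 Å at the transition state. The forecast of 1.85 Å for C6-O4 was 0.21 Å too short. The sulfur side of the ring shows S9-C1 measuring 1.79 Å at the reactant end of the path, then S9-C1 measuring 2.17 Å at the transition state. The forecast of 2.30 Å for S9-C1 was 0.13 Å too long, which counts as a hit. But the guess that S9-C1 would stretch the more while C6-O4 lagged does not hold: C6-O4 has stretched further.

Distances alone leave open how much bonding remains in the ring, and the electronic structure speaks to that. Charges are IAO charges and bond orders are Wiberg bond orders in the IAO basis, at B3LYP-D3(BJ)/def2-SVP. The two breaking bonds carry a bond order of 0.26 for C6-O4 at the transition state and a bond order of 0.54 for S9-C1. The two bonds on their way to the products carry a bond order of 2.22 for C6-N5 and a bond order of 1.54 for C1-O4. Set against both ends of the path, C6-O4 stands at 74% of its change in bond order, and S9-C1 stands at 48% of its change in bond order. Over the pair, the two breaking bonds have made 61% of their change in bond order on average. The blind forecast that the transition state would be central does not hold: this is a late transition state.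

What sequence do the changes take? Along the path the bonds change in one stage. Within that single motion, along the path C6-O4 changes before S9-C1. The optimised saddle point has a synchronicity of 0.79 at the transition state. The vibration that carries the ring apart involves both breaking bonds: C6-O4 makes up 61% of the stretching of the two breaking bonds in the imaginary mode, and S9-C1 makes up 39% of the stretching of the two breaking bonds in the imaginary mode.

Where does the charge go as the ring opens? The atom that stays on the aryl fragment shows 0.34 e on S9 at the reactant end of the path and then 0.10 e on S9 at the transition state. The carbon of the departing unit shows 0.37 e on C1 at the reactant end of the path and then 0.51 e on C1 at the transition state. The ring oxygen of that unit shows -0.30 e on O4 at the reactant end of the path and then -0.44 e on O4 at the transition state.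

The energies remain to be asked about. The level is ωB97M-V/def2-TZVP//B3LYP-D3(BJ)/def2-SVP in the gas phase and the energies are given in free energy (harmonic, 1 atm), unless something else is named; a barrier is counted from the minimum at the reactant end of the path. The step as a whole comes with an 11.2 kcal/mol reaction energy in free energy (harmonic, 1 atm) between the minima at the two ends of the path at ωB97M-V/def2-TZVP//B3LYP-D3(BJ)/def2-SVP in the gas phase. A surrounding continuum can be tried on the saddle point as well. Going from the gas phase to the SMD (solvation model based on density) continuum model of toluene at B3LYP-D3(BJ)/def2-SVP, in electronic energy, lowers the barrier, counted from the reactant at its lowest located minimum, by 1.3 kcal/mol. Going from the gas phase to the SMD (solvation model based on density) continuum model of acetonitrile at B3LYP-D3(BJ)/def2-SVP, in electronic energy, lowers the barrier, counted from the reactant at its lowest located minimum, by 2.3 kcal/mol. How high, then, is the climb to the saddle point? Keeping the structures of the saddle point and of the minima on both sides as B3LYP-D3(BJ)/def2-SVP gave them, the barrier in free energy (harmonic, 1 atm) above the minimum at the reactant end of the path in the gas phase is 30.1 kcal/mol at B3LYP-D3(BJ)/def2-SVP, 30.3 kcal/mol at B3LYP-D3(BJ)/6-31G(d), 37.2 kcal/mol at M06-2X/6-31G(d), 33.8 kcal/mol at ωB97X-D/6-311+G(d,p) and 37.1 kcal/mol at ωB97M-V/def2-TZVP. The blind forecast of 33.0 kcal/mol for the barrier in free energy (harmonic, 1 atm) above the minimum at the reactant end of the path at ωB97M-V/def2-TZVP//B3LYP-D3(BJ)/def2-SVP in the gas phase was 4.1 kcal/mol too low.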